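Both paths start from the same two molecules, the diene `[CH2:1]=[CH:2][CH:4]=[CH2:3]` and the imine `C/[N:8]=[CH:9]/C1OCCO1`, and both end in the same drawn product, `C[N:8]1[CH2:3][CH:4]=[CH:2][CH2:1][C@@H:9]1C1OCCO1`. The labels carry through the whole reaction, `[CH2:1]=[CH:2][CH:4]=[CH2:3].C/[N:8]=[CH:9]/C1OCCO1>>C[N:8]1[CH2:3][CH:4]=[CH:2][CH2:1][C@@H:9]1C1OCCO1`. The diene has its two double bonds at C1-C2 and C4-C3, with C2-C4 as the single bond between them, and C1 and C3 are its two methylene ends. The imine has its double bond at C9-N8. A methyl group stands on N8, and C9 bears a five-membered ring with two oxygen atoms, a ring that stays intact from one side of the reaction to the other. Two bonds form: C1-C9 joins one methylene end of the diene to the carbon of the imine, and C3-N8 joins the other methylene end to the nitrogen. In the drawing, C1-C2, C4-C3 and C9-N8 drop to a single bond, and C2-C4 rises to a double bond. The new ring has six atoms: N8, C3, C4, C2, C1 and C9.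

The bonds leave no fork. The paths go by two names, exo and endo, and at the transition state of each the reacting atoms form a ring of six atoms. Two quantities describe such a structure here, distances and bond orders; bond orders are Wiberg bond orders in the IAO basis, at B3LYP-D3(BJ)/def2-SVP. How long are the two new bonds at each transition state? How far has each of them come? How high is each barrier, and does anything in the geometry go along with it?

Take the exo path. The optimised structure of its transition state has 2.28 Å for C1-C9 and 2.05 Å for C3-N8 at the exo transition state. On the scale of bond order, C1-C9 has covered 34% of the way to its product bond order, and C3-N8 has covered 42% of the way to its product bond order. The endo path passes through a transition state of its own, with 2.14 Å for C1-C9 and 2.15 Å for C3-N8 at the endo transition state. There, C1-C9 has covered 41% of the way to its product bond order, and C3-N8 has covered 37% of the way to its product bond order. Read side by side on this path, C1-C9 and C3-N8 are about equally far along at the endo transition state. As for where each transition state stands, the transition state is early in both paths.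

Energy is the next question: how high does each path reach on its way from the diene and the imine? Unless the sentence names something else, read every energy as electronic energy at ωB97M-V/def2-TZVP on geometries from B3LYP-D3(BJ)/def2-SVP in the gas phase and every barrier as measured from the separated molecules. Between the two paths, going from the endo path to the exo path lowers the barrier in electronic energy above the separated molecules at ωB97M-V/def2-TZVP//B3LYP-D3(BJ)/def2-SVP in the gas phase by 4.2 kcal/mol, from 25.8 kcal/mol to 21.6 kcal/mol. In the calculation, the exo path is favoured over the endo path, of the paths computed. The energies taken directly from the geometry optimisations form a second pair, and there the barrier in electronic energy above the separated molecules at B3LYP-D3(BJ)/def2-SVP in the gas phase on the endo path, 18.2 kcal/mol, is higher than that on the exo path, 13.6 kcal/mol. The two paths share one drawn product, and the question remains how their reaction energies compare. The reaction energy in electronic energy between the separate, relaxed molecules of the two sides at ωB97M-V/def2-TZVP//B3LYP-D3(BJ)/def2-SVP in the gas phase on the endo path, -35.5 kcal/mol, and that on the exo path, -35.5 kcal/mol, are about the same.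

What sets the two transition states apart? Two bonds can be compared, one at a time. The carbon-nitrogen bond is the one to take up now. In distance, C3-N8 at the endo transition state, 2.15 Å, is longer than that bond at the exo transition state, 2.05 Å. In bond order, the share of its change in bond order that C3-N8 has made at the endo transition state, 37%, and that at the exo transition state, 42%, are about the same. The carbon-carbon bond is the second to compare. In bond order, the share of its change in bond order that C1-C9 has made at the exo transition state, 34%, is smaller than that at the endo transition state, 41%. In distance, C1-C9 at the exo transition state, 2.28 Å, is longer than that bond at the endo transition state, 2.14 Å. Does the C1-C9 distance at the transition state go along with the barrier here? In this pair the lower barrier in electronic energy above the separated molecules at ωB97M-V/def2-TZVP//B3LYP-D3(BJ)/def2-SVP in the gas phase goes with the longer C1-C9 distance at the transition state.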